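`C[C:2](F)=[CH2:9].N#Cc1cccc([C:10](=[O:5])[O:3][OH:8])c1>>C[C@:2]1(F)[CH2:9][O:8]1.N#Cc1cccc([C:10]([OH:5])=[O:3])c1`

`C[C:2](F)=[CH2:9].Clc1ccc([C:10](=[O:5])[O:3][OH:8])cc1>>C[C@:2]1(F)[CH2:9][O:8]1.Clc1ccc([C:10]([OH:5])=[O:3])cc1`

Each of the two reactions drawn here, read from left to right, is an epoxidation of an alkene by a peracid (the Prilezhaev reaction).

Both reactions share one alkene and one reacting peracid unit. The alkene is propene with fluorine on its central carbon: C2 carries a methyl group and the fluorine atom and is double-bonded to the methylene carbon C9. The oxidant in each reaction is an aromatic peracid. Its chain runs from the ring to the carbonyl carbon C10, which is double-bonded to O5, and on through O3 and O8 to H8. Three bonds form, C9-O8, C2-O8 and H8-O5, and two break, O8-H8 and O8-O3. In the same step C9-C2 drops to a single bond, O3-C10 rises to a double bond and C10-O5 drops to a single bond. The one thing changed is the aryl group on C10. The 3-cyanophenyl member has a cyano group meta to the ring carbon that bears C10, and the 4-chlorophenyl member has a chlorine atom para to that ring carbon. The aryl group is bonded directly to C10, which keeps its three neighbours while two of its bonds change order. The cyano group and the chlorine atom stand further off, on the ring. One product is common to both members: an epoxide with a three-membered ring of two carbons and one oxygen. In it O8 bridges C2 and C9, and C2 still bears the methyl group and the fluorine atom. The other product of each member is the carboxylic acid of its aryl group, with the former H8 on O5 and O3 as the carbonyl oxygen.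

For either member a barrier is the height above the separated molecules; two barriers that lie 1.0 kcal/mol or less apart count as too close to call; the barriers are told in electronic energy, in the gas phase; one set of geometries, from B3LYP-D3(BJ)/def2-SVP, serves both levels.

For the 3-cyanophenyl member the barrier at M06-2X/def2-TZVP is 25.6 kcal/mol, for the 4-chlorophenyl member it is 27.2 kcal/mol: the two lie 1.6 kcal/mol apart, and the 3-cyanophenyl member has the lower barrier.

The barriers at ωB97M-V/def2-TZVP are 21.5 kcal/mol for the 3-cyanophenyl member and 23.2 kcal/mol for the 4-chlorophenyl member: the 3-cyanophenyl member has the lower one, by 1.7 kcal/mol.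

Going from M06-2X/def2-TZVP to ωB97M-V/def2-TZVP, the barrier of the 3-cyanophenyl member moves by -4.1 kcal/mol, that of the 4-chlorophenyl member by -4.0 kcal/mol; taken as the 4-chlorophenyl member's barrier less the 3-cyanophenyl member's, the gap is +1.6 kcal/mol at M06-2X/def2-TZVP and +1.7 kcal/mol at ωB97M-V/def2-TZVP, a move of 0.1 kcal/mol.

Among 570 counted pairs that 412 reactions of the class form, 4.1 kcal/mol is the median size of a barrier's move and 0.2 kcal/mol that of a gap's; eight of ten gaps move by 0.5 kcal/mol or less; among the 443 pairs with a called gap at M06-2X/def2-TZVP the order is the same at ωB97M-V/def2-TZVP for 422, the other way round for none and too close to call for 21; this pair is one of those counted.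

If a further pair of this class is in question, the gap at ωB97M-V/def2-TZVP is estimated as the gap at M06-2X/def2-TZVP, plus or minus 0.5 kcal/mol in eight cases of ten; a single barrier is another matter: its median move, 4.1 kcal/mol, is at least twice the gap's, 0.2 kcal/mol; none of these numbers says how accurate either level is.

With 0.1 kcal/mol, the move of this pair's gap lies within the 0.5 kcal/mol that eight of ten keep; the 3-cyanophenyl member has the lower barrier at M06-2X/def2-TZVP and at ωB97M-V/def2-TZVP alike: the order holds.

How often such an estimate holds was counted on some computed cases of the class; for further cases it may hold less often.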